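A: The forecaster thought at once of an acyl group shifting from nitrogen to the neighbouring carbon. The reactant is `CC(C)(C)/[N+:7]([C:2](C)=O)=[C-:5]\C` and the product is `CC(C)(C)/[N:7]=[C:5](\C)[C:2](C)=O`.

B: What do the drawings themselves give?

A: In the reactant N7 bears a formal positive charge and is bonded to a tert-butyl group, to the acetyl carbon C2 and to C5. C5 bears the formal negative charge and a methyl group. In the product both charges are gone. C2-N7 breaks and C2-C5 forms, and the three reacting atoms make a ring of three at the saddle point.

B: How did the forecaster argue toward a geometry?

A: The forecaster reasoned that the carbonyl carbon could accept the electron pair of the carbanionic carbon. It pictured a bridged arrangement in which the acetyl carbon would be bound partly to both neighbours. The forecaster judged the charge-separated reactant to be high in energy beside a neutral product, so it expected a very large driving force. The forecaster concluded that the transition state should be early. The breaking bond was expected to be only slightly stretched, and the forming bond was expected to be still long.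

B: And the barrier?

A: The forecaster thought the bridging would be electronically favourable. It reasoned that the cost would lie in bending the acetyl group over toward the carbon and in giving up its conjugation with nitrogen. The barrier should therefore be low to moderate in the forecaster's view.

B: Then the saddle point. What are the two distances?

A: The calculation gives lengths of 1.53 Å for C2-N7 and 1.76 Å for C2-C5 at the transition state.

B: Distances alone do not tell me how much bonding there is. What do bond order and charge mean in this case?

A: A word on definitions: the charges are IAO charges and the bond orders are of Wiberg's kind, in the IAO basis, at B3LYP-D3(BJ)/def2-SVP on the data set's geometries. With that, the calculation gives C2-N7 with a bond order of 0.74 at the transition state and C2-C5 with a bond order of 0.56. The third edge of the ring is C5-N7 with a bond order of 1.66.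

B: How much of its change has each of the two bonds made?

A: On each bond's share: C2-N7 stands at 23% of its change in bond order, and C2-C5 stands at 56% of its change in bond order. Comparing them, at the transition state, C2-N7 is less advanced than C2-C5. As a mean, on average the two forming and breaking bonds stand at 40% of their change in bond order at the transition state.

B: Where does the charge sit in that ring?

A: The calculation finds C5 with a charge of 0.03 e, C2 with a charge of 0.41 e and N7 with a charge of -0.12 e.

B: Now the energies. Under what convention?

A: On the convention: what follows is electronic energy at B3LYP-D3/TZVP in the gas phase wherever nothing else is named, with each barrier counted from the reactant as the data set optimised it on its own. The saddle point and the energies, at B3LYP-D3/TZVP, come from the RGD1 data set, which assigned the saddle point to this reaction with a trained classifier and reports no path followed from it at a DFT level; ours, on the data set's geometries, are the bond orders and charges, at B3LYP-D3(BJ)/def2-SVP. The data set lists this step in the opposite direction: the side told here as the reactant is the one that it lists as the product, and the barrier told here is counted from the data set's own energies of the saddle point and of that side.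

B: How high is the climb?

A: The calculation gives a barrier in electronic energy at B3LYP-D3/TZVP in the gas phase (above the reactant as the data set optimised it on its own) that comes to 9.4 kcal/mol.

B: And the two sides against each other?

A: The calculation gives a reaction energy in electronic energy at B3LYP-D3/TZVP in the gas phase (between the molecules of the two sides, each as the data set optimised it on its own) that comes to -40.9 kcal/mol. For the way back it gives a reverse barrier of 50.3 kcal/mol in electronic energy at B3LYP-D3/TZVP in the gas phase (above the product as the data set optimised it on its own).

B: Then item by item. The barrier?

A: On the barrier: the blind forecast of 12.0 kcal/mol for the barrier in electronic energy at B3LYP-D3/TZVP in the gas phase (above the reactant as the data set optimised it on its own) was 2.6 kcal/mol too high.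

B: The place of the transition state?

A: On its position: the blind forecast that the transition state would be early holds: the transition state is early.

B: The breaking bond?

A: On C2-N7: the blind forecast of 1.52 Å for C2-N7 at the transition state was 0.01 Å too short, which counts as a hit.

B: And the forming one?

A: On C2-C5: the forecast of 2.05 Å for C2-C5 was 0.29 Å too long.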